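On seeing the two structures, the forecaster thought of an amine meeting a geminal diol in a step that would go past the usual stopping points. The reaction is `C[NH:3]CN.C[CH:4](O)[OH:9]>>C[N@@H+:3](CN)[C-:4](C)O.[OH2:9]`. Read from the drawing, C4-N3 forms, C4-O9 breaks, C4-H4 breaks and O9-H4 forms, so that water leaves. The organic product `C[C-:4](O)[N@@H+:3](C)CN` carries a formal positive charge on N3 and a formal negative charge on C4, which keeps a methyl and a hydroxyl group.

The forecaster reasoned that nothing on C4 would help a negative charge there. It thought the neighbouring positive nitrogen should steady that charge only weakly, and that the hydroxyl and methyl groups should work against it. The forecaster argued that separating charge without a surrounding medium would be costly. It reasoned that handing the hydrogen from carbon to the departing oxygen within a small cyclic arrangement would add to the cost. From this the forecaster concluded that the barrier should be very high. The forecaster assumed a product lying high above the reactants, and it inferred that the transition state should look like that product. The breaking bond from carbon to hydrogen was expected to be clearly stretched, and the new bond from carbon to nitrogen was expected to be already fairly short. The forecaster judged the transition state to be late.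

To name the two molecules, partner A is `C[NH:3]CN`, which bears N3, and partner B is `C[CH:4](O)[OH:9]`, which bears H4, C4 and O9. The geometry of the optimised saddle point comes before any energy. Its vibrational analysis has a single imaginary frequency of 429i cm-1, and of the stretching of the four forming and breaking bonds in the imaginary mode, O9-H4 makes up 81%. For the bond to nitrogen, the saddle point has a C4-N3 distance of 2.31 Å at the transition state, to be set beside a C4-N3 distance of 1.59 Å at the product end of the path. The blind forecast of 1.75 Å for C4-N3 at the transition state was 0.56 Å too short. The bond from carbon to hydrogen starts with a C4-H4 distance of 1.10 Å at the reactant end of the path, and the saddle point shows a C4-H4 distance of 1.09 Å at the transition state. On this length, the forecast of 1.45 Å for C4-H4 was 0.36 Å too long. The remaining two contacts are described by a C4-O9 distance of 2.34 Å and an O9-H4 distance of 1.75 Å.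

How high does this structure lie? A convention is needed here: barriers are counted from the separated molecules; unless something else is named they are given in electronic energy, in the gas phase, at ωB97M-V/def2-TZVP//B3LYP-D3(BJ)/def2-SVP. At the level of the geometry itself the computation yields a barrier in electronic energy above the separated molecules at B3LYP-D3(BJ)/def2-SVP in the gas phase that comes to 62.5 kcal/mol. That figure can be split between the two molecules: the 2.4 kcal/mol of electronic energy to distort partner A, the 80.2 kcal/mol of electronic energy to distort partner B and the electronic interaction energy of -20.1 kcal/mol between them add up to the barrier of 62.5 kcal/mol in electronic energy above the separated molecules at B3LYP-D3(BJ)/def2-SVP in the gas phase. The single-point refinement arrives at a barrier in electronic energy above the separated molecules at ωB97M-V/def2-TZVP//B3LYP-D3(BJ)/def2-SVP in the gas phase that comes to 68.1 kcal/mol. The blind forecast of 68.0 kcal/mol for the barrier in electronic energy above the separated molecules at ωB97M-V/def2-TZVP//B3LYP-D3(BJ)/def2-SVP in the gas phase was 0.1 kcal/mol too low, which counts as a hit.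

What remains is how far the four bonds have come at the saddle point. A definition belongs here: by bond order is meant the Wiberg bond order in the IAO basis, by charge the IAO charge, at B3LYP-D3(BJ)/def2-SVP. For the leaving oxygen, C4-O9 has covered 76% of the way to its product bond order at the transition state, whereas C4-N3 has covered 28% of the way to its product bond order. For the two bonds to the hydrogen, C4-H4 has covered 10% of the way to its product bond order and O9-H4 has covered 8% of the way to its product bond order. Over the whole set, the four forming and breaking bonds have made 30% of their change in bond order on average. The charge on the departing oxygen goes from -0.54 e on O9 at the reactant end of the path to -0.88 e on O9 at the transition state. Regarding the position of the saddle point on the path, the blind forecast that the transition state would be late does not hold: the transition state is early.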